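`C[C:10]([CH3:3])=[CH:9][C-:6](C)[N+:7]#[C:2]C#N>>C[C:10](=[CH2:3])/[CH:9]=[C:6](C)\[N:7]=[CH:2]\C#N`

`CC(C)[C:2]#[N+:7][C-:6](C)[CH:9]=[C:10](C)[CH3:3]>>CC(C)/[CH:2]=[N:7]/[C:6](C)=[CH:9]\[C:10](C)=[CH2:3]`

The two reactions shown share their class: either one, taken from left to right as drawn, is a [1,6] shift of hydrogen from a methyl group, cis to the dipole on the far carbon of the vinyl group, to the nitrile carbon of a C-vinyl nitrile ylide, giving a 2-azatriene.

The single change between the two structures is the group on C2: a cyano group in the cyano member, an isopropyl group in the isopropyl member. On the left-hand side of each reaction stands a nitrile ylide. There C2 is triply bonded to N7, which bears the formal positive charge, and N7 is joined to C6, which bears the formal negative charge. C6 is bonded to C9, C9 is double-bonded to C10, and C10 holds the methyl carbon C3 with H3. On the right-hand side stands an uncharged azatriene. In both members the C2-H3 bond forms and the C3-H3 bond is lost. C3-C10 rises to a double bond, C9-C6 rises to a double bond, and C10-C9 drops to a single bond. The triple bond from the nitrile carbon to nitrogen is a double bond on the right-hand side. The varied group sits directly on C2, an atom whose bonds change, on both sides: on the left-hand side on the nitrile carbon of the ylide, on the right-hand side on the carbon that holds the former H3.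

The structures of reactants and products were optimised once, at B3LYP-D3(BJ)/def2-SVP, and both levels use them; the reaction energies compared are electronic ones, for the gas phase; for both members the reaction energy is taken between the reactant and the product, each at its lowest located minimum, right-hand side less left-hand side; reaction energies are ranked with their signs, the more negative being the lower, and not ranked at 1.0 kcal/mol or less apart. The cyano member's reaction energy at B3LYP-D3(BJ)/def2-SVP amounts to -19.8 kcal/mol, the isopropyl member's to -22.6 kcal/mol; the two differ by 2.8 kcal/mol, with the isopropyl member the lower. The reaction energies at ωB97M-V/def2-TZVP are -22.4 kcal/mol (the cyano member) and -26.0 kcal/mol (the isopropyl member), so that the isopropyl member lies 3.6 kcal/mol lower. The difference, the isopropyl member's reaction energy less the cyano member's, is itself a reaction energy: that of a formal exchange, the isopropyl member's reaction run forwards and the cyano member's run backwards. Between B3LYP-D3(BJ)/def2-SVP and ωB97M-V/def2-TZVP the shifts in reaction energy are -2.6 kcal/mol for the cyano member, -3.4 kcal/mol for the isopropyl member: the difference goes from -2.8 kcal/mol to -3.6 kcal/mol, a change of 0.8 kcal/mol. The count for this class covers 123 pairs built from 113 reactions: one reaction energy shifts by 3.7 kcal/mol and a pair's difference by 0.7 kcal/mol (median sizes); in eight pairs out of ten the difference changes by 1.2 kcal/mol at most; of 88 pairs with a lower member at B3LYP-D3(BJ)/def2-SVP, that member is still the lower at ωB97M-V/def2-TZVP in 69, the other one in none, and the call is too close in 19; the pairs counted for the class include this pair. For one more pair from the class, the difference at B3LYP-D3(BJ)/def2-SVP serves as the estimate at ωB97M-V/def2-TZVP, to within 1.2 kcal/mol eight times out of ten; in 69 of the 88 ranked pairs the lower member stays the same; a difference changes by 0.7 kcal/mol in the median, a reaction energy on its own shifts by 3.7 kcal/mol: at least twice as much; what is measured is the change of level, not the error of either level. For this pair the rule is off by 0.8 kcal/mol, a miss within the 1.2 kcal/mol that covers eight pairs in ten; the ranking is the same both times: the isopropyl member lies lower at B3LYP-D3(BJ)/def2-SVP and at ωB97M-V/def2-TZVP.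

How often such an estimate holds was counted on some computed cases of the class; for further cases it may hold less often.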